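`[H]/N=C(/N)[CH:2](N)[C:4]#[N:3]`

The bond to be made is C2-N3 and the bond to be broken is C2-C4, in this reaction: `[H]/N=C(/N)[CH:2](N)[C:4]#[N:3]>>[H]/N=C(/N)[CH:2](N)[N+:3]#[C-:4]`. A class here gathers steps in which the same bonds change; in this step a carbon-nitrogen bond forms and a carbon-carbon bond breaks; its fellow members are steps that start from one molecule, from two public data sets, recomputed here. The sorting looks at the changing bonds and at which of them share an atom, at nothing beyond in the molecule; the members hold up to 10 non-hydrogen atoms.

The reactant is a small nitrile. Its cyano group is C4 triple-bonded to N3, and that group is attached to the rest of the molecule through C4. N3 stands at the end of the chain, bonded to C4 alone, and neither atom carries a formal charge. C2 is a saturated carbon with four different neighbours: one hydrogen, one amino group, the cyano carbon C4, and the central carbon of an amidine group. No configuration is drawn at C2. The amidine carbon bears a second amino group and a double bond to an imine nitrogen, which carries one hydrogen. The two changing bonds share C2, with N3 and C4 at their other ends. The product is an isomer of the reactant, an isocyanide. The new C2-N3 bond ties C2 to N3, which now bears a formal positive charge and a triple bond to C4. With C2-C4 lost, C4 is the terminal atom, bonded to N3 alone and bearing a formal negative charge.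

The two barriers told here count from the minimum at the reactant end of the path; in this class one molecule passes through the saddle point; all at B3LYP-D3(BJ)/def2-SVP, geometries and harmonic frequencies too, as an ideal gas at 298.15 K and 1 atm. The Gibbs free energy of activation is the electronic barrier plus the changes in zero-point energy and thermal enthalpy, plus the entropy term, which is minus the temperature times the change in entropy. In electronic energy the barrier is 49.0 kcal/mol, in free energy 46.9 kcal/mol: this step's correction comes to -2.1 kcal/mol. Taken alone the entropy term amounts to -0.5 kcal/mol; with one molecule, translation is kept and rotation nearly so, and what changes is vibration. Four in five of 250 counted steps of the class show a correction from -3.3 kcal/mol to -1.3 kcal/mol, median -2.0 kcal/mol; this step's correction lies inside that range. On a further step of the class take 2.0 kcal/mol off the electronic barrier and keep a margin of 1.3 kcal/mol: that held in at least four of five counted steps. Applied here the rule yields 47.0 kcal/mol, the calculation 46.9 kcal/mol; that leaves 0.1 kcal/mol, which is inside the margin.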